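Let us put the step on the board and read it slowly: `C[C@](c1cncc(N2CCC3(CCOC3)CC2)c1)(C(F)(F)F)[OH:2].CC(C)[C:7](=O)[n+:8]1ccc(N2CCCC2)cc1.CC(=O)[O-:6]>>CC(C)[C:7](=O)[O:2][C@@](C)(c1cncc(N2CCC3(CCOC3)CC2)c1)C(F)(F)F.CC(=O)[OH:6].c1c[n:8]ccc1N1CCCC1`. The forecaster judged O2 a poor nucleophile on a fully substituted carbon. The forecaster was given the drawings, the bonds that change, the method and what was asked, but no number. The forecaster reasoned that O2 would have to attack a carbonyl carbon flanked by a branched isopropyl group. The forecaster thought the trifluoromethyl group would weaken the nucleophilicity of O2. The forecaster reasoned that the same group should make the hydroxyl unusually acidic. The forecaster pictured H2 at the saddle as roughly shared between O2 and O6 and somewhat nearer O2.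

The forecaster pictured the reactants as a tight ion pair, with acetate held against the cationic ring. The forecaster reasoned that this hold must be partly given up. The forecaster argued that developing charge neutralization should limit the barrier, and it argued that the strong overall drive should do the same. The forecaster judged that the hindrance would push the other way. The forecaster judged N8 an excellent leaving group. The forecaster reasoned that the pyrrolidino group should keep the acyl link firm, and it pictured C7-N8 as stretched at a tetrahedral-like saddle point.

We leave that reasoning on the left of the board and turn to the calculation. What happens here is an acyl transfer from an acyl pyridinium ion to an alcohol, with a carboxylate taking the proton. A neural network potential named OrbMol v2 provided energies and structures. The potential stands in for ωB97M-V/def2-TZVPD. The electronic energies were corrected by a small network trained on related steps at the potential's target DFT level. Counting starts at the minimum on the reactant side, with gas-phase electronic energy; in that minimum the molecules lie together as a single complex. How high is the step? The climb comes to an activation barrier of 15.6 kcal/mol. The blind forecast of 14.0 kcal/mol for the barrier proved 1.6 kcal/mol too low. Beside it we note an energy of reaction of -14.4 kcal/mol, from start to end of the path, the products staying together as one complex. One arrangement and conformer of the partners was followed, and a lower one may exist.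

Now we go through the bonds one at a time. Wiberg bond orders stem from GFN2-xTB. O2-C7 forms between the alcohol oxygen and the acyl carbon. Its entry on the board is an O2-C7 bond order of 0.50 in the transition structure. For its length we write O2-C7 at 1.77 Å at the saddle point and O2-C7 at 1.35 Å at the end of the path. The acetate oxygen O6 picks up H2, and H2-O6 forms. Here we have an H2-O6 bond order of 0.76 at the transition state. The lengths for this bond are H2-O6 at 1.00 Å at the saddle and H2-O6 at 0.98 Å at the product end of the path.

C7-N8 breaks, and the ring nitrogen N8 leaves the acyl carbon. We mark a C7-N8 bond order of 0.74 in the transition structure. Its two lengths stand as C7-N8 at 1.46 Å at the path's start and C7-N8 at 1.58 Å at the saddle. The guess of 1.70 Å for C7-N8 lay 0.12 Å too long. O2-H2 breaks on the alcohol side. We mark an O2-H2 bond order of 0.08. On the board this bond has an O2-H2 length of 1.01 Å at the reactant end of the path and O2-H2 at 1.72 Å at the transition state. The forecast of 1.30 Å for O2-H2 came out 0.42 Å too short. Zero-point energy is missing from the electronic energies, while a hydrogen moves in this step. Not drawn is a hydrogen bond at the end, from the former H2 to a carbonyl oxygen. The path ends with the pyridine off the carbon, and a shallow adduct in between cannot be ruled out at the reference level.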